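The bonds to be made and broken are read off the drawn reaction `[BH3-:3][NH3+:6].COC(=O)CC(C)(C)[CH:4]=[O:1]>>[BH2:3][NH2:6].COC(=O)CC(C)(C)[CH2:4][OH:1]`: H6-O1 and H3-C4 form, H6-N6 and B3-H3 break. As drawn, from left to right, this step is a transfer of two hydrogens from an amine borane to a carbonyl group. The amine borane `[BH3-:3][NH3+:6]` has B3 bonded directly to N6, with a formal negative charge on B3 and a formal positive charge on N6. B3 carries three hydrogens, H3 among them, and N6 carries three, H6 among them. The carbonyl compound `COC(=O)CC(C)(C)[CH:4]=[O:1]` is an aldehyde: C4 bears one hydrogen and is double-bonded to O1. The remaining bond of C4 leads to a carbon with two methyl groups, and that carbon also carries a methylene group attached to a methyl ester group. H3 passes from B3 to C4, and H6 passes from N6 to O1. C4-O1 drops to a single bond. In the alcohol `COC(=O)CC(C)(C)[CH2:4][OH:1]`, C4 bears the former H3 and O1 bears the former H6. In `[BH2:3][NH2:6]`, B3 and N6 each carry two hydrogens and no formal charge. Every barrier here is an electronic energy at B3LYP-D3(BJ)/def2-SVP; the geometries are those optimised in the gas phase, and a solvent model enters by single-point energies on them; the zero of every barrier is the separated molecules. This step's barrier stands at 3.9 kcal/mol in a conductor-like polarizable continuum model of acetonitrile and at 5.3 kcal/mol in the SMD (solvation model based on density) continuum model of acetonitrile, a shift of +1.4 kcal/mol with the change of model. With 292 steps of this class counted, the barrier shifts by a median of +1.4 kcal/mol, in eight of ten steps by +1.1 kcal/mol to +1.6 kcal/mol; this step belongs to those counted and lies within that span. Should a further step of the class come up, the barrier in the conductor-like model of acetonitrile plus 1.4 kcal/mol serves as the estimate of the one in the SMD model of acetonitrile, in most cases within 0.3 kcal/mol (so far does the span reach from its median); the margin tells how well the one model's barrier can stand in for the other's, nothing on either model's accuracy. Put to this step, the rule gives 3.9 kcal/mol plus 1.4 kcal/mol, or 5.3 kcal/mol: to the tenth the barrier computed in the SMD model of acetonitrile; had nothing been added, 1.4 kcal/mol would lie between the two.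

How often such an estimate holds was counted on some computed cases of the class; for further cases it may hold less often.

On the same geometries the more reliable ωB97M-V/def2-TZVP puts this step's gas-phase barrier 7.7 kcal/mol higher than B3LYP-D3(BJ)/def2-SVP does.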